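I start from the ring of six reacting atoms at the saddle point of `CO[c:5]1o[cH:6][cH:7][cH:9]1.c1cc(C[CH:1]=[O:4])co1>>CO[C@:5]12O[C@H:6]([CH:7]=[CH:9]1)[O:4][C@@H:1]2Cc1ccoc1`. Its atoms are C5, C9, C7, C6, O4 and C1. One partner, `CO[c:5]1[cH:9][cH:7][cH:6]o1`, is a five-membered ring with one oxygen. C5 carries the methoxy group and stands next to that oxygen. C6 stands on the other side of it. The other partner, `[O:4]=[CH:1]Cc1ccoc1`, is an aldehyde. C1 is doubly bonded to O4, and a methylene group links C1 to a second ring. Two bonds form: C5-C1 and C6-O4. C5-C9 drops to a single bond. C7-C6 drops to a single bond. C1-O4 drops to a single bond. C9-C7 rises to a double bond. The oxygen of the methoxy-bearing ring now bridges C5 and C6. I have the step.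

The step drawn here, read from left to right, is a hetero-Diels-Alder reaction of a diene with a heterodienophile.

The saddle point and the minima on both sides were optimised at B3LYP-D3(BJ)/def2-SVP. Every other level is a single point on those structures. Three things are open. How high is the barrier? What is the reaction energy? How far do these numbers differ from level to level?

Energies are given in electronic energy at B3LYP-D3(BJ)/def2-SVP in the gas phase and a barrier is counted from the separated molecules, unless something else is named. I fix a barrier that comes to 21.7 kcal/mol in electronic energy above the separated molecules at B3LYP-D3(BJ)/def2-SVP in the gas phase as my reference. Beside it I write down a 1.7 kcal/mol reaction energy in electronic energy between the separate, relaxed molecules of the two sides at B3LYP-D3(BJ)/def2-SVP in the gas phase.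

Now the other levels, one at a time. I keep the basis set and take B3LYP/def2-SVP. Here I get a barrier that comes to 31.5 kcal/mol in electronic energy above the separated molecules at B3LYP/def2-SVP//B3LYP-D3(BJ)/def2-SVP in the gas phase. The second number is an 11.3 kcal/mol reaction energy in electronic energy between the separate, relaxed molecules of the two sides at B3LYP/def2-SVP//B3LYP-D3(BJ)/def2-SVP in the gas phase. In electronic energy in the gas phase, the change from B3LYP-D3(BJ)/def2-SVP to B3LYP/def2-SVP//B3LYP-D3(BJ)/def2-SVP raises the barrier, counted from the separated molecules, by 9.8 kcal/mol.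

Next, a change of basis set. What does B3LYP-D3(BJ)/6-31G(d) give? I note a barrier that comes to 20.1 kcal/mol in electronic energy above the separated molecules at B3LYP-D3(BJ)/6-31G(d)//B3LYP-D3(BJ)/def2-SVP in the gas phase. With it comes a -0.4 kcal/mol reaction energy in electronic energy between the separate, relaxed molecules of the two sides at B3LYP-D3(BJ)/6-31G(d)//B3LYP-D3(BJ)/def2-SVP in the gas phase. In electronic energy in the gas phase, the change from B3LYP-D3(BJ)/def2-SVP to B3LYP-D3(BJ)/6-31G(d)//B3LYP-D3(BJ)/def2-SVP lowers the barrier, counted from the separated molecules, by 1.6 kcal/mol.

Three levels remain, one functional after another on one basis set. I begin with PBE0-D3(BJ)/def2-TZVP. The calculation has a barrier that comes to 22.1 kcal/mol in electronic energy above the separated molecules at PBE0-D3(BJ)/def2-TZVP//B3LYP-D3(BJ)/def2-SVP in the gas phase. Alongside stands a -1.3 kcal/mol reaction energy in electronic energy between the separate, relaxed molecules of the two sides at PBE0-D3(BJ)/def2-TZVP//B3LYP-D3(BJ)/def2-SVP in the gas phase. In electronic energy in the gas phase, the change from B3LYP-D3(BJ)/def2-SVP to PBE0-D3(BJ)/def2-TZVP//B3LYP-D3(BJ)/def2-SVP moves the barrier, counted from the separated molecules, by 0.4 kcal/mol: the two values count as about the same.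

On to ωB97M-V/def2-TZVP. I record a barrier that comes to 24.5 kcal/mol in electronic energy above the separated molecules at ωB97M-V/def2-TZVP//B3LYP-D3(BJ)/def2-SVP in the gas phase. The other side of the step gives a -1.7 kcal/mol reaction energy in electronic energy between the separate, relaxed molecules of the two sides at ωB97M-V/def2-TZVP//B3LYP-D3(BJ)/def2-SVP in the gas phase. In electronic energy in the gas phase, the change from B3LYP-D3(BJ)/def2-SVP to ωB97M-V/def2-TZVP//B3LYP-D3(BJ)/def2-SVP raises the barrier, counted from the separated molecules, by 2.8 kcal/mol.

One level is left, ωB97X-D/def2-TZVP. I take down a barrier that comes to 27.4 kcal/mol in electronic energy above the separated molecules at ωB97X-D/def2-TZVP//B3LYP-D3(BJ)/def2-SVP in the gas phase. Its partner is a 3.0 kcal/mol reaction energy in electronic energy between the separate, relaxed molecules of the two sides at ωB97X-D/def2-TZVP//B3LYP-D3(BJ)/def2-SVP in the gas phase. In electronic energy in the gas phase, the change from B3LYP-D3(BJ)/def2-SVP to ωB97X-D/def2-TZVP//B3LYP-D3(BJ)/def2-SVP raises the barrier, counted from the separated molecules, by 5.7 kcal/mol.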